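`C/[N:9]=[CH:7]/[CH:3]=[N+:4]=[N-:6]>>C[n:9]1[cH:7][cH:3][n:4][n:6]1`

`CC(C)O[C:3](/[CH:7]=[N:9]/C)=[N+:4]=[N-:6]>>CC(C)O[c:3]1[cH:7][n:9](C)[n:6][n:4]1`

The pair shown is made of two reactions of a single class: from left to right as drawn, a ring closure of an alpha-diazoimine to a 1,2,3-triazole each time.

The two structures differ at one position: C3 carries a hydrogen atom in the hydrogen member and an isopropoxy group, bonded through its oxygen, in the isopropoxy member. Each left-hand side is an open chain: a methyl group on N9, N9 doubly bonded to C7, C7 singly bonded to C3, and C3 bonded to the diazo unit of N4 and N6, with a formal positive charge on N4 and a formal negative charge on N6. Each right-hand side is a five-membered ring of N9, C7, C3, N4 and N6, with neither formal charge. The new bond is N9-N6, which closes the ring. No atoms bonded on the left-hand side are unbonded on the right-hand side. With the ring written in alternating single and double bonds, N9-C7 and C3-N4 drop to single bonds and C7-C3 rises to a double bond. The isopropoxy group stands on C3 on both sides: on the left-hand side, C3 links C7 to the diazo unit; on the right-hand side, it is the ring carbon between C7 and N4. The group thus sits on an atom of C7-C3, and C3 lies two bonds from each end of N9-N6.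

The level B3LYP-D3(BJ)/def2-SVP and electronic energy are common to the four reaction energies; in the solvent model no structure is relaxed again: reactants and products stand as optimised in the gas phase; two reaction energies within 1.0 kcal/mol of each other are too close to call; otherwise the more negative one is named as the lower; both reaction energies are defined alike: the difference between the reactant and the product, each at its lowest located minimum, with the left-hand side subtracted.

In the gas phase the hydrogen member shows a reaction energy of -22.2 kcal/mol, the isopropoxy member one of -31.9 kcal/mol, so that the isopropoxy member lies 9.7 kcal/mol lower.

In a conductor-like polarizable continuum model of toluene, -24.5 kcal/mol is computed as the reaction energy of the hydrogen member, -33.5 kcal/mol as that of the isopropoxy member, so that the isopropoxy member lies 9.0 kcal/mol lower.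

On paper, the isopropoxy member's reaction forwards and the hydrogen member's backwards add up to an exchange, whose energy is the isopropoxy member's reaction energy less the hydrogen member's.

On going from the gas phase to the conductor-like model of toluene the reaction energy of the hydrogen member shifts by -2.3 kcal/mol, the one of the isopropoxy member by -1.6 kcal/mol; the difference reads -9.7 kcal/mol in the gas phase and -9.0 kcal/mol in the conductor-like model of toluene and so changes by 0.7 kcal/mol.

The count for this class covers 31 pairs built from 31 reactions: this change of medium shifts a reaction energy by 2.3 kcal/mol and the difference within a pair by 0.5 kcal/mol, median sizes; in eight pairs out of ten the difference changes by at most 0.8 kcal/mol; a lower member can be named in the gas phase in 23 pairs: in the conductor-like model of toluene the same member is lower in 23, the other in none, and the call is too close in none; this pair is part of that count.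

For a pair of the class that was not counted, no correction is applied: the difference in the gas phase is taken over in the conductor-like model of toluene, and eight times out of ten that misses by 0.8 kcal/mol or less; in 23 of the 23 ranked pairs the lower member stays the same; single reaction energies are shifted at least twice as much, 2.3 kcal/mol against 0.5 kcal/mol in the median; the counts compare one setting with the other and give no verdict on the continuum model.

Carried over unchanged, this pair's difference would be off by 0.7 kcal/mol, within the 0.8 kcal/mol allowed; the ranking is the same both times: the isopropoxy member lies lower in the gas phase and in the conductor-like model of toluene.

How often such an estimate holds was counted on some computed cases of the class; for further cases it may hold less often.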